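The question is which bonds change in `C[C@:8]1(CC#N)[CH:5]=[CH:7][O:3]1>>C/[C:8](CC#N)=[CH:5]\[CH:7]=[O:3]` and how high the barrier of this step stands.

Begin at C8, the one saturated carbon of the ring. It carries a methyl group and a cyanomethyl group, and it is also bonded to O3 and to C5. The cyano group is attached to C8 through a methylene, and it stands outside the ring. With four different substituents, C8 is a stereocentre as drawn. Next to it stands C5, which bears one hydrogen and is double-bonded to C7. C7 bears one hydrogen as well, and its other neighbour is O3. The reactant `C[C@]1(CC#N)C=CO1` is thus a four-membered ring made of three carbons and one oxygen, with one carbon-carbon double bond in it.

Now read the other side. The product `C/[C:8](=[CH:5]\[CH:7]=[O:3])CC#N` has no ring. O3 is bonded to C7 alone, and these two atoms, with the hydrogen on C7, form an aldehyde group. C7 is joined to C5, and C5 is double-bonded to C8, which keeps its methyl and cyanomethyl groups. The two double bonds of the product are conjugated, and the drawing fixes the geometry of the one at C8. No atom enters or leaves, so the reactant and the product are isomers, and the step is the opening of a ring within one molecule. Comparing the two drawings, the O3-C8 bond breaks and no new bond forms between atoms that were apart. O3-C7 rises to a double bond. C5-C8 rises to a double bond. C7-C5 drops to a single bond. The cyano group and the methyl group play no part in these changes as drawn.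

No structure was relaxed in a solvent: each number there rests on single points at the gas-phase geometries and is set against the gas phase; energies are electronic, at B3LYP-D3(BJ)/def2-SVP, the barrier counted from the minimum at the reactant end of the path; 0.5 kcal/mol or less counts as about the same.

For this ring opening, the calculation finds a barrier of 27.5 kcal/mol in the gas phase.

With the conductor-like model, acetonitrile lowers the barrier by 2.4 kcal/mol; toluene lowers it by 1.2 kcal/mol.

With SMD, acetonitrile lowers the barrier by 2.4 kcal/mol; toluene lowers it by 1.1 kcal/mol.

The conductor-like model and SMD lie within 0.5 kcal/mol of each other in the barrier, for each solvent.

The charges are IAO charges.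

The labelled atoms are C8, the carbon with the methyl and cyanomethyl groups, C5 and C7, the two carbons of the drawn double bond, and O3, the oxygen: at them the O3-C8 bond breaks, O3-C7 rises to a double bond, C5-C8 rises to a double bond, and C7-C5 drops to a single bond.

The labelled atoms bear 0.23 e more charge, whatever its sign, at the transition state than at the reactant end of the path.

Of every 100 steps computed alike whose labelled atoms bear over 0.10 e more charge, signs aside, at the transition state, acetonitrile in the conductor-like model lowers the barrier in 64, leaves it about the same in 21 and raises it in 15: this step is one of the 64 with the lower barrier; in SMD acetonitrile lowers this step's barrier.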